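Start with the drawing: `Fc1cccc(/[N:3]=[CH:6]/[C:8](C(F)(F)F)=[N+:5]=[N-:1])c1>>Fc1cccc(-[n:3]2[n:1][n:5][c:8](C(F)(F)F)[cH:6]2)c1`. On the left, N3 carries an aryl ring with a fluorine on it and is double-bonded to C6, which bears one hydrogen. C6 is joined to C8, and C8 carries the trifluoromethyl group and the diazo unit. In that unit N5 stands in the middle with the formal positive charge, and N1 stands at the end with the formal negative charge. What changes on the right? N3-N1 forms, and this new bond closes the chain. The product has a five-membered ring, with the aryl group on one nitrogen and the trifluoromethyl group on a carbon.

The step drawn here, read from left to right, is a ring closure of an alpha-diazoimine to a 1,2,3-triazole.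

So what is open? How high is the barrier to this closure, where does the product lie against the reactant, and how far do those numbers differ from level to level? The saddle point and the minima on both sides were optimised at B3LYP-D3(BJ)/def2-SVP, and each other level you meet here is a single point on those geometries.

The setting, unless another is named: electronic energy, B3LYP-D3(BJ)/def2-SVP, the gas phase, with a barrier measured from the reactant at its lowest located minimum.

How high is the climb, then? The calculation finds a barrier that comes to 6.0 kcal/mol in electronic energy above the reactant at its lowest located minimum at B3LYP-D3(BJ)/def2-SVP in the gas phase. And the product? For the whole step you get a reaction energy that comes to -19.3 kcal/mol in electronic energy between the reactant and the product, each at its lowest located minimum at B3LYP-D3(BJ)/def2-SVP in the gas phase.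

Now keep the structures as they are and turn to M06-2X/6-31G(d). For the saddle point you now have a barrier that comes to 9.4 kcal/mol in electronic energy above the reactant at its lowest located minimum at M06-2X/6-31G(d)//B3LYP-D3(BJ)/def2-SVP in the gas phase. The product side comes out as a reaction energy that comes to -24.2 kcal/mol in electronic energy between the reactant and the product, each at its lowest located minimum at M06-2X/6-31G(d)//B3LYP-D3(BJ)/def2-SVP in the gas phase. What is the shift in the barrier? Going from B3LYP-D3(BJ)/def2-SVP to M06-2X/6-31G(d)//B3LYP-D3(BJ)/def2-SVP, in electronic energy in the gas phase, raises the barrier, counted from the reactant at its lowest located minimum, by 3.4 kcal/mol.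

One more level remains on the same structures. Here the saddle point stands at a barrier that comes to 7.7 kcal/mol in electronic energy above the reactant at its lowest located minimum at ωB97X-D/def2-SVP//B3LYP-D3(BJ)/def2-SVP in the gas phase. For the product, this single point yields a reaction energy that comes to -25.0 kcal/mol in electronic energy between the reactant and the product, each at its lowest located minimum at ωB97X-D/def2-SVP//B3LYP-D3(BJ)/def2-SVP in the gas phase. And the shift this time? Going from B3LYP-D3(BJ)/def2-SVP to ωB97X-D/def2-SVP//B3LYP-D3(BJ)/def2-SVP, in electronic energy in the gas phase, raises the barrier, counted from the reactant at its lowest located minimum, by 1.7 kcal/mol.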